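What sits on the reacting atoms, and what can be trusted from the drawing alone? The step as drawn is `[c:1]1c(ccc(c1N(C(C=C)=O)C[CH:2]=[CH2:4])C)Nc1nc(ncn1)Nc1ccc(C(=O)N2CCCCC2)cc1>>c1(ncnc(n1)Nc1[c:1]2[C@H:2]([CH2:4])CN(c2c(C)cc1)C(=O)C=C)Nc1ccc(cc1)C(=O)N1CCCCC1`. C1 is a ring carbon that carries the unpaired electron in the reactant. One ring neighbour of C1 bears an amino group, and the other bears the amide nitrogen. That nitrogen carries an acryloyl group and the allyl group, whose internal carbon is C2 and whose terminal methylene is C4. The change drawn is a closure of a five-membered ring by an aryl radical onto an allyl group. Which bonds change? C2-C1 forms, and C4-C2 turns into a single bond, with the unpaired electron on C4 in the product.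

What would one expect before any number? The forecaster reasoned that trading an alkene pi bond for a new carbon-carbon bond should make the step strongly exothermic. It concluded that the transition state should be early. The forecaster argued that the short tether would add to the cost of bending the alkene over the ring edge. The forecaster thought that the forming bond should be long at an early transition state, and it reasoned that the five-membered closure would keep it near that length.

What has to be known next is the geometry. Take the alkene: it shows C4-C2 measuring 1.33 Å at the reactant end. How far apart are the two carbons of the new bond? The optimised structure has C2-C1 of length 2.30 Å at the saddle point, beside a C4-C2 separation of 1.35 Å in the transition structure. The forecast of 2.30 Å for C2-C1 is exactly the calculated value. The two bonds then show a C2-C1 separation of 1.52 Å at the product end and C4-C2 measuring 1.48 Å at the path's end.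

How high is the climb? The scale is gas-phase electronic energy, from the starting minimum. OrbMol v2 (a neural network potential) produced both energies and geometries. For this closure the calculation finds a 2.5 kcal/mol barrier. On the height, the blind guess of 5.5 kcal/mol for the barrier lies 3.0 kcal/mol over the calculated value. And where does the step finish? Its balance comes to a -33.1 kcal/mol reaction energy, from one end of the path to the other. A single starting conformer stands behind the barrier. The potential imitates ωB97M-V/def2-TZVPD.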